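`COC(=O)[c:5]1o[cH:8][cH:6][cH:3]1.C1CC([CH:9]=[O:4])C1`

Start with what sits where. C5 is the furan ring carbon that carries the methyl ester group and stands next to the ring oxygen. C8 stands on the other side of that oxygen and carries a hydrogen. C3 and C6 complete the five-membered ring between them. On the partner, C9 is the aldehyde carbon, double-bonded to O4, and it carries a cyclobutyl group. The step as drawn is `COC(=O)[c:5]1o[cH:8][cH:6][cH:3]1.C1CC([CH:9]=[O:4])C1>>COC(=O)[C@:5]12O[C@H:8]([CH:6]=[CH:3]1)[O:4][C@H:9]2C1CCC1`. The step drawn here, read from left to right, is a hetero-Diels-Alder reaction of a diene with a heterodienophile.

Reading the two sides, C5-C9 forms and C8-O4 forms, so two new bonds close the bridged product. C9-O4 drops to a single bond. C5-C3 and C6-C8 drop to single bonds, and C3-C6 rises to a double bond.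

From the structures the forecaster expected the furan ring to give up its special stabilisation on the way to the saddle point. It expected the ester group on C5 to lower the electron density of the diene. The forecaster reasoned that an ordinary alkyl aldehyde without acid would be a weak acceptor. The new quaternary centre at C5 and the cyclobutyl group on C9 should add to the cost. All of this should push the barrier upward. For the overall energy the forecaster pictured a trade: the carbonyl pi bond and the furan stabilisation would go, and one carbon-carbon and one carbon-oxygen sigma bond would come. The forecaster judged that trade to be favourable in electronic energy.

So how high is the climb? The level is ωB97M-V/def2-TZVP//B3LYP-D3(BJ)/def2-SVP in the gas phase, the energies are given in electronic energy and a barrier is counted from the separated molecules, unless something else is named. The saddle point comes out with a 25.2 kcal/mol barrier above the separated molecules, in electronic energy at ωB97M-V/def2-TZVP//B3LYP-D3(BJ)/def2-SVP in the gas phase. The blind forecast of 30.0 kcal/mol for the barrier in electronic energy above the separated molecules at ωB97M-V/def2-TZVP//B3LYP-D3(BJ)/def2-SVP in the gas phase came out 4.8 kcal/mol too high.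

The two partners can also start as a complex, a second place to count from. That start gives a 29.6 kcal/mol barrier above the complex of the two partners, in electronic energy at ωB97M-V/def2-TZVP//B3LYP-D3(BJ)/def2-SVP in the gas phase. The distance between the two starting points has its own figure. Counted from the complex of the two partners the barrier in electronic energy at B3LYP-D3(BJ)/def2-SVP in the gas phase is 6.5 kcal/mol higher than counted from the separated molecules. The depth of the complex is no sharp number here: in a double-zeta basis close partners borrow each other's basis functions, and that lowers both the complex and the transition state by a few kcal/mol against the separated molecules.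

Now the choice of method. On the geometries optimised at B3LYP-D3(BJ)/def2-SVP, the saddle point's and those of the minima on both sides, the barrier in electronic energy above the separated molecules in the gas phase comes to 24.5 kcal/mol at B3LYP-D3(BJ)/def2-SVP, 29.4 kcal/mol at B3LYP-D3(BJ)/def2-TZVP, 27.6 kcal/mol at ωB97X-D/6-311+G(d,p) and 25.2 kcal/mol at ωB97M-V/def2-TZVP. Set against B3LYP-D3(BJ)/def2-SVP, B3LYP-D3(BJ)/def2-TZVP//B3LYP-D3(BJ)/def2-SVP raises the barrier, counted from the separated molecules, by 4.9 kcal/mol; both barriers are in electronic energy in the gas phase. Set against B3LYP-D3(BJ)/def2-SVP, ωB97X-D/6-311+G(d,p)//B3LYP-D3(BJ)/def2-SVP raises the barrier, counted from the separated molecules, by 3.1 kcal/mol; both barriers are in electronic energy in the gas phase.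

The surrounding medium comes last. Going from the gas phase to a conductor-like polarizable continuum model of acetonitrile at B3LYP-D3(BJ)/def2-SVP, in electronic energy, raises the barrier, counted from the separated molecules, by 1.7 kcal/mol. Going from the gas phase to the SMD (solvation model based on density) continuum model of acetonitrile at B3LYP-D3(BJ)/def2-SVP, in electronic energy, raises the barrier, counted from the separated molecules, by 1.5 kcal/mol. Going from the gas phase to a conductor-like polarizable continuum model of toluene at B3LYP-D3(BJ)/def2-SVP, in electronic energy, moves the barrier, counted from the separated molecules, by 0.9 kcal/mol: the two values count as about the same. Going from the gas phase to the SMD (solvation model based on density) continuum model of toluene at B3LYP-D3(BJ)/def2-SVP, in electronic energy, raises the barrier, counted from the separated molecules, by 1.4 kcal/mol.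

That leaves where the step leads. The two sides come out with a 3.0 kcal/mol reaction energy between the separate, relaxed molecules of the two sides, in electronic energy at ωB97M-V/def2-TZVP//B3LYP-D3(BJ)/def2-SVP in the gas phase. The path's ends carry a 7.8 kcal/mol reaction energy between the minima at the two ends of the path, in electronic energy at ωB97M-V/def2-TZVP//B3LYP-D3(BJ)/def2-SVP in the gas phase. The same ends also show a 15.0 kcal/mol reaction energy between the minima at the two ends of the path, in electronic energy at B3LYP-D3(BJ)/def2-SVP in the gas phase. The blind forecast of -5.0 kcal/mol for the reaction energy in electronic energy between the separate, relaxed molecules of the two sides at ωB97M-V/def2-TZVP//B3LYP-D3(BJ)/def2-SVP in the gas phase came out 8.0 kcal/mol too low.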